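Question: how high is the barrier for the ring closure between `CN(C)C(=O)[CH:8]=[N+:1]=[N-:2]` and `[CH2:9]=[C:4](C)[N+](=O)[O-]`, and what does that number depend on?

Read the structures as drawn. C8 of the diazo compound carries one hydrogen and the carbonyl carbon of the dimethylamide group, and it is joined to N1, which is joined to the terminal N2. In the alkene, C4 bears a methyl group and the nitro group, while C9 is a plain methylene end. The bond C8-C4 forms and the bond N2-C9 forms, so the product `CN(C)C(=O)[C@@H:8]1[N:1]=[N:2][CH2:9][C@:4]1(C)[N+](=O)[O-]` holds a ring of five atoms. In that product C4 has four non-hydrogen neighbours.

The forecaster reasoned that the diazo carbon is the nucleophilic end, and it thought that the amide group dulls this. It reasoned that the methylene end of the nitroalkene should be the natural site of attack, whereas here the diazo carbon would have to go to the substituted carbon. The forecaster expected both this mismatch and the building of a quaternary centre to make the climb harder than in the easiest cases of this kind. For the reaction energy the forecaster expected a clear release from trading pi bonds for two sigma bonds, and it expected this release to be trimmed by the quaternary carbon, by lost conjugation of the nitro and amide groups and by eclipsing in the ring.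

A convention comes before any energy: barriers are counted from the separated molecules; unless something else is named they are given in electronic energy, in the gas phase, at ωB97M-V/def2-TZVP//B3LYP-D3(BJ)/def2-SVP. The saddle point, whose reacting atoms form a ring of five atoms, stands at a barrier in electronic energy above the separated molecules at ωB97M-V/def2-TZVP//B3LYP-D3(BJ)/def2-SVP in the gas phase that comes to 17.9 kcal/mol. The blind forecast of 16.0 kcal/mol for the barrier in electronic energy above the separated molecules at ωB97M-V/def2-TZVP//B3LYP-D3(BJ)/def2-SVP in the gas phase came out 1.9 kcal/mol too low, which counts as a hit. On the product side, the blind forecast of -29.0 kcal/mol for the reaction energy in electronic energy between the separate, relaxed molecules of the two sides at ωB97M-V/def2-TZVP//B3LYP-D3(BJ)/def2-SVP in the gas phase came out 2.2 kcal/mol too high.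

Now the kind of energy. Going from electronic energy to electronic energy with zero-point energy at B3LYP-D3(BJ)/def2-SVP in the gas phase raises the barrier, counted from the separated molecules, by 1.8 kcal/mol. Next, going from electronic energy to enthalpy at B3LYP-D3(BJ)/def2-SVP in the gas phase moves the barrier, counted from the separated molecules, by 0.9 kcal/mol, which counts as about the same. The free energy of activation is the difference in free energy between the saddle point and the starting molecules, and it is the quantity that enters the rate constant. Going from electronic energy to free energy (harmonic, 1 atm) at B3LYP-D3(BJ)/def2-SVP in the gas phase raises the barrier, counted from the separated molecules, by 16.0 kcal/mol. With the other treatment of the low modes and the other standard state, the calculation arrives at a barrier in free energy (low modes after Grimme, 1 M) above the separated molecules at ωB97M-V/def2-TZVP//B3LYP-D3(BJ)/def2-SVP in the gas phase that comes to 32.3 kcal/mol.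

Finally the level of theory, on unchanged geometries: with the saddle point and the minima on both sides kept as optimised at B3LYP-D3(BJ)/def2-SVP, the barrier in electronic energy above the separated molecules in the gas phase comes to 11.0 kcal/mol at B3LYP-D3(BJ)/def2-SVP, 19.2 kcal/mol at M06-2X/def2-TZVP, 17.7 kcal/mol at ωB97X-D/6-311+G(d,p) and 17.9 kcal/mol at ωB97M-V/def2-TZVP. In detail, set against B3LYP-D3(BJ)/def2-SVP, M06-2X/def2-TZVP//B3LYP-D3(BJ)/def2-SVP raises the barrier, counted from the separated molecules, by 8.2 kcal/mol, both in electronic energy in the gas phase. Likewise, set against B3LYP-D3(BJ)/def2-SVP, ωB97X-D/6-311+G(d,p)//B3LYP-D3(BJ)/def2-SVP raises the barrier, counted from the separated molecules, by 6.8 kcal/mol, both in electronic energy in the gas phase.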